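`C[C:1](=[O:3])[CH:9]=[C:2]=[O:7].FC(F)(F)[C:5]#[CH:10]>>C[c:1]1[o:3][c:5](C(F)(F)F)[cH:10][c:2](=[O:7])[cH:9]1`

`C[C:1](=[O:3])[CH:9]=[C:2]=[O:7].Brc1ccc([C:5]#[CH:10])cc1>>C[c:1]1[o:3][c:5](-c2ccc(Br)cc2)[cH:10][c:2](=[O:7])[cH:9]1`

Each of the two reactions drawn here, read from left to right, is a [4+2] cycloaddition of an alpha-oxoketene with an alkyne to a 4H-pyran-4-one.

The trifluoromethyl member and the 4-bromophenyl member start from one and the same alpha-oxoketene. In this molecule, C1 carries a methyl group and the carbonyl oxygen O3, and C9, which bears one hydrogen, links C1 to C2. C2 is the ketene carbon, doubly bonded to both C9 and O7. The second reactant in each member is a terminal alkyne: C10 bears a hydrogen, and C5 bears the substituent.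

The bond changes as drawn are common to both members. Two bonds form, O3-C5 and C2-C10, and no bond breaks. O3-C1 drops to a single bond, C9-C2 drops to a single bond, C5-C10 drops to a double bond, and C1-C9 rises to a double bond.

The one group that is changed stands on C5, an atom at which a new bond forms, and C10 is its direct neighbour. In the trifluoromethyl member, C5 carries a carbon with three fluorine atoms. In the 4-bromophenyl member, C5 carries a phenyl ring with a bromine atom opposite the point of attachment.

Each product holds a six-membered ring with one oxygen atom in it. Read from O3, the ring runs through C5, C10, C2, C9 and C1, with O7 as a carbonyl oxygen on C2, the methyl group on C1 and the varied group on C5.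

No lower barrier is named where the two lie within 1.0 kcal/mol; both levels use one set of geometries, optimised at B3LYP-D3(BJ)/def2-SVP; either member's barrier starts from the separated molecules; the numbers compared are electronic energies in the gas phase.

At B3LYP-D3(BJ)/def2-SVP one finds a barrier of 14.7 kcal/mol for the trifluoromethyl member and of 10.8 kcal/mol for the 4-bromophenyl member; the 4-bromophenyl member's is the lower by 3.9 kcal/mol.

The trifluoromethyl member's barrier stands at 19.0 kcal/mol and the 4-bromophenyl member's at 13.7 kcal/mol at B3LYP-D3(BJ)/def2-TZVP; the gap is 5.3 kcal/mol, and the lower barrier is the 4-bromophenyl member's.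

Set against B3LYP-D3(BJ)/def2-SVP, B3LYP-D3(BJ)/def2-TZVP moves the trifluoromethyl member's barrier by +4.3 kcal/mol and the 4-bromophenyl member's by +2.9 kcal/mol; taken as the 4-bromophenyl member's barrier less the trifluoromethyl member's, the gap is -3.9 kcal/mol at B3LYP-D3(BJ)/def2-SVP and -5.3 kcal/mol at B3LYP-D3(BJ)/def2-TZVP, a move of 1.4 kcal/mol.

Over 299 counted pairs, made of 216 reactions of this class, a barrier's move has a median size of 3.6 kcal/mol, a gap's move one of 0.3 kcal/mol, and eight of ten gaps move by no more than 0.6 kcal/mol; among the 196 pairs with a called gap at B3LYP-D3(BJ)/def2-SVP the order is the same at B3LYP-D3(BJ)/def2-TZVP for 179, the other way round for none and too close to call for 17; this pair is among those counted.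

With a further pair of the class in view, the estimate of the gap at B3LYP-D3(BJ)/def2-TZVP is the gap at B3LYP-D3(BJ)/def2-SVP, to within 0.6 kcal/mol in eight cases of ten; against a gap's 0.3 kcal/mol, a barrier's own median move is 3.6 kcal/mol: twice as much or more; these numbers are on the change of level alone, not on how true either level is.

This pair's own move of the gap, 1.4 kcal/mol, lies beyond the 0.6 kcal/mol that covers eight cases of ten; the order of the two holds, with the 4-bromophenyl member the lower at B3LYP-D3(BJ)/def2-SVP as at B3LYP-D3(BJ)/def2-TZVP.

How often such an estimate holds was counted on some computed cases of the class; for further cases it may hold less often.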